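`N#Cc1cccc([C@@H:2]2[CH2:8][C:6](=O)[O:3]2)c1>>N#Cc1cccc([CH:2]=[O:3])c1.O=[C:6]=[CH2:8]`

`CCC[C@H:2]1[CH2:8][C:6](=O)[O:3]1>>CCC[CH:2]=[O:3].O=[C:6]=[CH2:8]`

One class holds both reactions shown: taken from left to right as drawn, either one is a [2+2] cycloreversion of a beta-lactone to a ketene and a carbonyl compound.

Both reactions start from one molecule with a four-membered ring of three carbons and one oxygen, and both give the same ketene on the right-hand side. The ring runs C2, C8, C6, O3 and back to C2, with C6 as the carbonyl carbon of the lactone. In both members, C8-C2 breaks and O3-C6 breaks, so the ring comes apart into two molecules. No new link between separate atoms appears on the right-hand side. Instead, C8-C6 rises to a double bond in the ketene, and C2-O3 rises to a double bond in the second product, an aldehyde. That aldehyde is `N#Cc1cccc(C=O)c1` for the 3-cyanophenyl member and `CCCC=O` for the propyl member.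

The one group that is changed stands on C2, an atom whose bonds change, and it stays on C2 on both sides: on a ring carbon next to O3 on the left, on the aldehyde carbon on the right. The 3-cyanophenyl member has a benzene ring bonded directly to C2, and its cyano group sits further off, meta on that benzene ring. The propyl member has a straight three-carbon chain bonded to C2 through its end carbon.

A reaction energy is, for both members, the difference between the separate, relaxed molecules of the two sides, left-hand side subtracted from right-hand side; the four reaction energies are electronic energies, computed for the gas phase; a difference of 1.0 kcal/mol or less is too close to call; above that, the lower reaction energy is the more negative or less positive one; the same structures, those optimised at B3LYP-D3(BJ)/def2-SVP, are used at both levels.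

At B3LYP-D3(BJ)/def2-SVP, 27.1 kcal/mol is computed as the reaction energy of the 3-cyanophenyl member, 30.9 kcal/mol as that of the propyl member; the two differ by 3.8 kcal/mol, with the 3-cyanophenyl member the lower.

The 3-cyanophenyl member's reaction energy at ωB97M-V/def2-TZVP amounts to 28.5 kcal/mol, the propyl member's to 31.5 kcal/mol: the 3-cyanophenyl member is lower in reaction energy by 3.0 kcal/mol.

On paper, the propyl member's reaction forwards and the 3-cyanophenyl member's backwards add up to an exchange, whose energy is the propyl member's reaction energy less the 3-cyanophenyl member's.

The step from B3LYP-D3(BJ)/def2-SVP to ωB97M-V/def2-TZVP changes the reaction energy of the 3-cyanophenyl member by +1.4 kcal/mol and that of the propyl member by +0.6 kcal/mol; the difference was +3.8 kcal/mol and becomes +3.0 kcal/mol: a change of 0.8 kcal/mol.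

For this class the count runs over 170 pairs, which draw on 138 reactions: a reaction energy shifts by 1.0 kcal/mol in the median, a difference by 0.8 kcal/mol (sizes only); eight in ten differences change by 1.4 kcal/mol at most; a lower member is named at B3LYP-D3(BJ)/def2-SVP in 136 pairs; at ωB97M-V/def2-TZVP that member stays lower in 126, gives way in none, and the call is too close in 10; this pair is one of the pairs counted for the class.

In the case of one more pair from this class, estimate the difference at ωB97M-V/def2-TZVP by the one at B3LYP-D3(BJ)/def2-SVP; eight times out of ten the two lie within 1.4 kcal/mol; the ranking is kept in 126 of 136 ranked pairs; for a single reaction energy the median shift is 1.0 kcal/mol: above a difference's 0.8 kcal/mol, yet under twice that; the counts compare one setting with the other and give no verdict on either level.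

In this pair the difference changes by 0.8 kcal/mol, within the rule's 1.4 kcal/mol; the ranking is the same both times: the 3-cyanophenyl member lies lower at B3LYP-D3(BJ)/def2-SVP and at ωB97M-V/def2-TZVP.

How often such an estimate holds was counted on some computed cases of the class; for further cases it may hold less often.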